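Which bonds change in this step, and what can be said about its reaction energy?

The drawing carries a three-membered carbon ring, and one ring carbon bears a propyl chain: `CCCC1([S@H+:2][SiH2-:7])CC1>>CCCC1([S:2][SiH3:7])CC1`.

The step drawn here, read from left to right, is a shift of a hydrogen from sulfur to silicon in the Lewis adduct of a silylene with a single thiol molecule, the second half of the insertion into the S-H bond, computed in the gas phase.

On the left stands a single molecule. That ring carbon holds the sulfur S2, which is drawn with a formal positive charge and carries the hydrogen H2. Bonded to S2 is the silicon Si7, drawn with a formal negative charge and two hydrogens of its own. On the right stands again a single molecule, a neutral sulfide whose sulfur S2 holds a silyl group, and neither S2 nor Si7 bears a formal charge there. The new bond on the product side is Si7-H2, which gives the silicon three hydrogens. The bond that is gone is S2-H2, which leaves the sulfur with no hydrogen.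

Everything here is at B3LYP-D3(BJ)/def2-SVP in the gas phase, the geometries and harmonic frequencies too; in this class one molecule becomes another; both reaction energies are taken between the reactant and the product, each at its lowest located minimum, the reactant side's energy being taken off the product side's; free energies are for ideal gases at 298.15 K, each species at 1 atm; the entropy term of a correction is minus that temperature times the change of entropy, so a loss of entropy gives it a plus sign.

This step's reaction energy is -43.6 kcal/mol in electronic energy and -42.8 kcal/mol in free energy: a correction of +0.8 kcal/mol.

The number of molecules stays the same, so translation and nearly all rotation carry over: the entropy term alone comes to +0.3 kcal/mol; beside the entropy term stands +0.5 kcal/mol of zero-point energy and thermal enthalpy.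

Leaving the class aside and counting all 17,607 computed steps in which one molecule becomes another, none larger than 26 non-hydrogen atoms, +0.1 kcal/mol is the median correction, and from -1.6 kcal/mol to +3.1 kcal/mol lie four in five; for any such step of a class not counted here the rule by the count of molecules lets the electronic reaction energy stand as the estimate; margin 3.0 kcal/mol.

Taken by itself, this class has 141 counted steps with a median correction of +1.3 kcal/mol, and +0.5 kcal/mol to +2.2 kcal/mol holds four in five; this step's own correction lies inside that range.

To estimate the reaction energy in free energy of a further step of this class, add 1.3 kcal/mol to its electronic reaction energy and allow a margin of 0.9 kcal/mol, that range's farthest reach from its median, which covers at least four in five of the counted steps; a margin here is on the correction alone, not on the reaction energy's own accuracy; the class's margin, 0.9 kcal/mol, is more than half of its median correction's 1.3 kcal/mol: the class's rule tells the sign of the correction rather than its size.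

Here the rule by the count of molecules leaves -43.6 kcal/mol as it stands, and the calculation gives -42.8 kcal/mol: a gap of 0.8 kcal/mol, inside that rule's margin of 3.0 kcal/mol.

With the class known, -43.6 kcal/mol plus 1.3 kcal/mol comes to -42.3 kcal/mol, which leaves 0.5 kcal/mol to the computed -42.8 kcal/mol, inside the class's margin of 0.9 kcal/mol; of the two the class's rule lands nearer.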